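Notes to self on what "the barrier" means for this cycloaddition. Start from the drawings. The diene `C[C:5]([CH:1]=[CH2:6])=[CH2:3]` carries a methyl group on C5, one of its two inner carbons; C1 is the other inner carbon, and C3 and C6 are the methylene ends. The partner `O=C(C(F)(F)F)[CH:9]=[CH2:4]` has a plain methylene end, C4, and next to it C9, which bears the carbonyl group with the trifluoromethyl group on its far side. C6-C4 forms and C3-C9 forms. C6-C1, C5-C3 and C4-C9 each drop to a single bond, while C1-C5 rises to a double bond. The product `CC1=CCC[C@@H](C(=O)C(F)(F)F)C1` is a cyclohexene, a ring of six carbons.

The forecaster reasoned that the carbonyl group and its three fluorines should make the alkene a strong acceptor, so the climb should stay below that of an unactivated pair. It also thought that joining C3 to C9 is the less favourable way round of pairing the ends, which should push the climb up somewhat. For the reaction energy the forecaster argued that trading two pi bonds for two sigma bonds should release a lot of energy, and that lost conjugation with the carbonyl group should take a bit of that back.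

Convention before any number: barriers are counted from the separated molecules; unless something else is named they are given in electronic energy, in the gas phase, at ωB97M-V/def2-TZVP//B3LYP-D3(BJ)/def2-SVP. For the six-membered endo saddle point the calculation gives a barrier in electronic energy above the separated molecules at ωB97M-V/def2-TZVP//B3LYP-D3(BJ)/def2-SVP in the gas phase that comes to 11.4 kcal/mol. Against that number, the blind forecast of 15.5 kcal/mol for the barrier in electronic energy above the separated molecules at ωB97M-V/def2-TZVP//B3LYP-D3(BJ)/def2-SVP in the gas phase was 4.1 kcal/mol too high. The product side comes with a reaction energy of -47.2 kcal/mol in electronic energy between the separate, relaxed molecules of the two sides at ωB97M-V/def2-TZVP//B3LYP-D3(BJ)/def2-SVP in the gas phase. The blind forecast of -40.0 kcal/mol for the reaction energy in electronic energy between the separate, relaxed molecules of the two sides at ωB97M-V/def2-TZVP//B3LYP-D3(BJ)/def2-SVP in the gas phase was 7.2 kcal/mol too high.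

Now the same saddle point in other kinds of energy. With vibrations at their lowest level included, going from electronic energy to electronic energy with zero-point energy at B3LYP-D3(BJ)/def2-SVP in the gas phase raises the barrier, counted from the separated molecules, by 1.9 kcal/mol. Next on the ladder stands a barrier in enthalpy above the separated molecules at ωB97M-V/def2-TZVP//B3LYP-D3(BJ)/def2-SVP in the gas phase that comes to 12.4 kcal/mol. The free energy of activation is the free-energy difference between the saddle point and the starting molecules, with thermal and entropy terms at a chosen temperature and standard state included. Here the optimised structures and their frequencies lead to a barrier in free energy (harmonic, 1 atm) above the separated molecules at ωB97M-V/def2-TZVP//B3LYP-D3(BJ)/def2-SVP in the gas phase that comes to 27.0 kcal/mol. Treating the low modes differently yields a barrier in free energy (low modes after Grimme, 1 atm) above the separated molecules at ωB97M-V/def2-TZVP//B3LYP-D3(BJ)/def2-SVP in the gas phase that comes to 27.4 kcal/mol. Changing the standard state of that last one leaves a barrier in free energy (low modes after Grimme, 1 M) above the separated molecules at ωB97M-V/def2-TZVP//B3LYP-D3(BJ)/def2-SVP in the gas phase that comes to 25.5 kcal/mol.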